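`C=C/[C:8](c1ccc(C#N)cc1)=[CH:5]\[CH:6]=[CH:3]/[CH3:1]`

H1-C8 has to be made and H1-C1 has to be broken in `C=C/[C:8](c1ccc(C#N)cc1)=[CH:5]\[CH:6]=[CH:3]/[CH3:1]>>C=C[C@@H:8](c1ccc(C#N)cc1)/[CH:5]=[CH:6]\[CH:3]=[CH2:1]`. As drawn, from left to right, this step is a [1,5]-sigmatropic hydrogen shift.

The reactant is an open-chain triene with a methyl group at one end: C1 is that methyl carbon, and H1 is one of its three hydrogens. C1 is bonded to C3, C3 is double-bonded to C6, C6 is single-bonded to C5, and C5 is double-bonded to C8. So the five carbons from C1 to C8 make one unbranched run, with one hydrogen each on C3, C6 and C5. C8 carries no hydrogen in the reactant. Besides C5 it bears two groups: a vinyl group, which supplies the third carbon-carbon double bond of the triene, and a phenyl ring with a cyano group para to C8. The double bond between C3 and C6 is drawn cis, with C1 and C5 on the same side. The vinyl group, the ring and the cyano group are drawn the same on both sides of the reaction.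

H1 leaves C1 and ends on C8. C1-C3 rises to a double bond, C3-C6 drops to a single bond, C6-C5 rises to a double bond, and C5-C8 drops to a single bond. In the product, C8 is a saturated carbon bearing the former H1, the vinyl group, the ring and C5: four different substituents, so it is a stereocentre, drawn as one configuration. C1 is now a methylene end, and the new double bond between C5 and C6 is drawn cis.

The geometries come from B3LYP-D3(BJ)/def2-SVP; the barriers, electronic energies in the gas phase, count from the reactant at its lowest located minimum. This step's barrier reads 40.8 kcal/mol at B3LYP-D3(BJ)/def2-SVP and 42.0 kcal/mol at B3LYP-D3(BJ)/def2-TZVP, a move by +1.2 kcal/mol. Among the 502 steps of its class computed alike the median move is +1.4 kcal/mol; between +0.7 kcal/mol and +1.9 kcal/mol lie eight of ten: this step lies inside that span. For a next step of this class computed alike: add the class's median to the barrier at B3LYP-D3(BJ)/def2-SVP and allow for 0.7 kcal/mol: so near the sum came to the barrier at B3LYP-D3(BJ)/def2-TZVP in eight of ten or more of these steps. On this step itself 40.8 kcal/mol with the median added gives 42.2 kcal/mol, 0.2 kcal/mol from the 42.0 kcal/mol at B3LYP-D3(BJ)/def2-TZVP: within that allowance.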